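`FC(F)(F)[C:5]#[N+:2][S-:6].C[C:8]1=[CH:9]CCCC1=O>>C[C@@:8]12C(=O)CCC[C@@H:9]1[S:6][N:2]=[C:5]2C(F)(F)F`

`[CH:5]#[N+:2][S-:6].C[C:8]1=[CH:9]CCCC1=O>>C[C@@:8]12C(=O)CCC[C@@H:9]1[S:6][N:2]=[CH:5]2`

Each of the two reactions drawn here, read from left to right, is a 1,3-dipolar cycloaddition of a nitrile sulfide to an alkene.

One group on one atom separates the two reactions: the trifluoromethyl member carries a trifluoromethyl group on C5 of the nitrile sulfide, and the hydrogen member carries a plain hydrogen there. Everything else in the two drawings is the same. The changed group sits directly on a reacting atom, with C5 at one end of a new bond.

The nitrile sulfide is a chain of three atoms, C5, N2 and S6, drawn with a triple bond between C5 and N2, a formal positive charge on N2 and a formal negative charge on S6. The partner in both members is a six-membered ring ketone with one double bond in the ring. That double bond joins C8 and C9. C8 carries a methyl group and is bonded to the ketone carbon, while C9 carries one hydrogen.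

Two bonds form: C5-C8 and S6-C9. C8-C9 drops to a single bond, and C5-N2, triple in the nitrile sulfide as drawn, is double in the product. The sulfur-nitrogen bond stays in place.

Each product has a new five-membered ring, with sulfur and nitrogen as neighbours, fused to the six-membered ketone ring. The new ring runs through C5, N2, S6, C9 and C8. The drawn product carries no formal charges, and C8 now has four carbon neighbours.

Gaps of 1.0 kcal/mol or less are left uncalled; all barriers here are electronic energies in the gas phase; a barrier means, for both members, the height above the separated molecules; no structure is optimised anew for either level: the geometries are those of B3LYP-D3(BJ)/def2-SVP.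

The trifluoromethyl member's barrier stands at 6.0 kcal/mol and the hydrogen member's at 7.3 kcal/mol at M06-2X/def2-TZVP; the gap is 1.3 kcal/mol, and the lower barrier is the trifluoromethyl member's.

At ωB97M-V/def2-TZVP the calculation gives 4.3 kcal/mol for the trifluoromethyl member and 6.2 kcal/mol for the hydrogen member: the two lie 1.9 kcal/mol apart, and the trifluoromethyl member has the lower barrier.

From M06-2X/def2-TZVP to ωB97M-V/def2-TZVP the trifluoromethyl member's barrier moves by -1.7 kcal/mol and the hydrogen member's by -1.1 kcal/mol; the hydrogen member's barrier less the trifluoromethyl member's makes a gap of +1.3 kcal/mol before the change and of +1.9 kcal/mol after, a move of 0.6 kcal/mol.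

Taking the counted pairs of the class together, 1,039 pairs of 586 reactions, barriers move by 1.3 kcal/mol in the median, gaps by 0.3 kcal/mol, each taken without its sign; in eight of ten pairs the gap moves by 0.5 kcal/mol at most; where the gap is called at M06-2X/def2-TZVP, in 696 pairs, the order holds at ωB97M-V/def2-TZVP in 641, turns in none and is too close to call in 55; this pair is among those counted.

If a further pair of this class is in question, the gap at ωB97M-V/def2-TZVP is estimated as the gap at M06-2X/def2-TZVP, plus or minus 0.5 kcal/mol in eight cases of ten; a barrier by itself moves by 1.3 kcal/mol in the median, at least twice as far as a gap (0.3 kcal/mol); none of these numbers says how accurate either level is.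

Worked on this pair: a move of 0.6 kcal/mol, beyond the 0.5 kcal/mol that eight of ten keep; the pair's order holds: the trifluoromethyl member has the lower barrier at M06-2X/def2-TZVP and at ωB97M-V/def2-TZVP.

How often such an estimate holds was counted on some computed cases of the class; for further cases it may hold less often.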